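For the reaction `C[C:8]1(C)[CH:6]=[CH:5][CH:7]=[C:2](F)[S:1]1>>C[C:8](C)=[CH:6]/[CH:5]=[CH:7]\[C:2](F)=[S:1]`, S1-C8 is the one bond that has to be broken, and no bond has to be made between atoms that start apart. The step drawn here, read from left to right, is a six-electron ring opening of a 2H-thiopyran, in which the bond from sulfur to the saturated ring carbon breaks, to an open-chain thiocarbonyl compound with a cis middle double bond. The reactant is a six-membered ring of one sulfur and five carbons, with the ring order S1, C2, C7, C5, C6, C8. C8 is the saturated ring atom and bears two methyl groups; C2, the other neighbour of sulfur, bears fluorine. The ring holds two double bonds, C6-C5 and C7-C2, joined through the single bond C5-C7. In the product, S1-C2, C8-C6 and C5-C7 each rise to a double bond, and C6-C5 and C7-C2 each drop to a single bond. Sulfur is now a terminal atom, bonded to C2 alone. Both barriers are electronic energies in the gas phase, counted from the reactant at its lowest located minimum, on geometries from B3LYP-D3(BJ)/def2-SVP. At B3LYP-D3(BJ)/def2-SVP this step's barrier is 18.7 kcal/mol, at ωB97M-V/def2-TZVP 26.6 kcal/mol: a move by +7.9 kcal/mol. Computed alike, 290 steps of its class show a median move of +8.0 kcal/mol; eight of ten moves range from +7.2 kcal/mol to +8.5 kcal/mol: this step lies inside that span. On a next step computed alike the B3LYP-D3(BJ)/def2-SVP barrier and the class's median together estimate the barrier that ωB97M-V/def2-TZVP would give, allowance 0.8 kcal/mol: eight of ten or more of the steps counted came within the allowance. Taken as it is, this step's barrier at B3LYP-D3(BJ)/def2-SVP misses the one at ωB97M-V/def2-TZVP by 7.9 kcal/mol; with the median added the sum reads 26.7 kcal/mol and misses by 0.1 kcal/mol: within the allowance. The 290 steps counted include this step.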